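The bonds to make and break, by their labels, stand in this reaction: `C[C:8](=[CH:4][CH-:2][N+:3](c1c(F)c(F)c(F)c(F)c1F)=[CH2:7])[CH3:6]>>C[C:8](/[CH:4]=[CH:2]\[N:3](c1c(F)c(F)c(F)c(F)c1F)[CH3:7])=[CH2:6]`. The step drawn here, read from left to right, is a [1,6] shift of hydrogen from a methyl group, cis to the dipole on the far carbon of the vinyl group, to the methylene end of a vinyl azomethine ylide, giving an N-methyl-1-aminodiene. The bond to make is H6-C7 and the bond to break is H6-C6, as H6 passes from C6 to C7. On the left stands a neutral molecule with two formal charges, plus on N3 and minus on C2. N3 carries a pentafluorophenyl ring, with a fluorine atom on each of the five ring carbons that are not bonded to N3. N3 is also double-bonded to the methylene carbon C7 and single-bonded to C2. C2 bears one hydrogen and is joined to C4, which bears one hydrogen as well. C4 is double-bonded to C8. C8 carries two methyl groups, and C6 is the one of the two that holds H6 among its three hydrogens. On the right stands a molecule with no formal charges. N3-C7 drops to a single bond, and C7, now holding the former H6, is a methyl group on N3. C4-C2 rises to a double bond, and as drawn C8 and N3 stand cis across it. C8-C4 drops to a single bond. C6-C8 rises to a double bond, and C6 becomes a methylene end with two hydrogens. The geometries come from B3LYP-D3(BJ)/def2-SVP and stay the same at both levels; by reaction energy is meant the difference between the reactant and the product, each at its lowest located minimum; electronic energies in the gas phase are used throughout. From B3LYP-D3(BJ)/def2-SVP to ωB97M-V/def2-TZVP this step's reaction energy goes from -27.4 kcal/mol to -33.1 kcal/mol: the reaction energy shifts by -5.7 kcal/mol. Within the class, over 127 counted steps, the median shift is -4.5 kcal/mol and eight of ten fall between -5.7 kcal/mol and -3.3 kcal/mol; among those counted, this step lies at the lower end of that span. With a further step of this class in hand, the class's rule gives that step's reaction energy at ωB97M-V/def2-TZVP as the one at B3LYP-D3(BJ)/def2-SVP less 4.5 kcal/mol, with a margin of 1.2 kcal/mol (how far that span reaches from its median); that margin is on the change of level alone. On this step: -27.4 kcal/mol less 4.5 kcal/mol gives -31.9 kcal/mol; the calculation at ωB97M-V/def2-TZVP has -33.1 kcal/mol, 1.2 kcal/mol away, inside the margin; without the median shift the two values lie 5.7 kcal/mol apart.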